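`N#Cc1cccc([N:3]=[N+:2]=[N-:5])c1.FC(F)(F)C[C:1]#[CH:6]`

On the azide side, N3 carries the aryl ring, which has a cyano group meta to the azide, and N5 is the terminal nitrogen. On the alkyne side, C1 is the internal carbon and bears the trifluoroethyl group, while C6 is the terminal carbon and bears a hydrogen. The step as drawn: `N#Cc1cccc([N:3]=[N+:2]=[N-:5])c1.FC(F)(F)C[C:1]#[CH:6]>>N#Cc1cccc(-[n:3]2[n:2][n:5][cH:6][c:1]2CC(F)(F)F)c1`.

The step drawn here, read from left to right, is a 1,3-dipolar cycloaddition of an azide to an alkyne.

Two bonds form, N3-C1 and N5-C6. The product carries a five-membered ring, with the aryl group and the trifluoroethyl group on neighbouring ring atoms.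

What should the climb cost? The forecaster reasoned that neither partner was strongly activated. It thought the alkyne only weakly electron-poor because its fluorines sat one carbon removed. It reasoned that N3 meeting C1 would raise the barrier slightly through a poor polarity match. The neighbouring aryl and trifluoroethyl groups should raise it a little as well. On the energy of the whole step, the forecaster reasoned that a triple bond and the azide pi system would give way to a triazole with two new sigma bonds. It expected a strongly downhill step, with only a small cost from the neighbouring groups.

Here the level is ωB97M-V/def2-TZVP//B3LYP-D3(BJ)/def2-SVP in the gas phase, energies are told in electronic energy and a barrier is measured from the separated molecules, save where something else is named. On this footing the calculation gives a barrier that comes to 19.9 kcal/mol in electronic energy above the separated molecules at ωB97M-V/def2-TZVP//B3LYP-D3(BJ)/def2-SVP in the gas phase. The blind forecast of 25.5 kcal/mol for the barrier in electronic energy above the separated molecules at ωB97M-V/def2-TZVP//B3LYP-D3(BJ)/def2-SVP in the gas phase was 5.6 kcal/mol too high.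

Now up the ladder of energy kinds. Zero-point energy comes next, and the saddle point then shows a barrier that comes to 20.5 kcal/mol in electronic energy with zero-point energy above the separated molecules at ωB97M-V/def2-TZVP//B3LYP-D3(BJ)/def2-SVP in the gas phase. Going from electronic energy to electronic energy with zero-point energy at B3LYP-D3(BJ)/def2-SVP in the gas phase moves the barrier, counted from the separated molecules, by 0.6 kcal/mol: the two values count as about the same. Enthalpy is the next rung, with a barrier that comes to 20.2 kcal/mol in enthalpy above the separated molecules at ωB97M-V/def2-TZVP//B3LYP-D3(BJ)/def2-SVP in the gas phase. Going from electronic energy to enthalpy at B3LYP-D3(BJ)/def2-SVP in the gas phase moves the barrier, counted from the separated molecules, by 0.3 kcal/mol: the two values count as about the same.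

The free energy of activation is the free-energy difference between the saddle point and the starting molecules at a given temperature and standard state, the quantity that enters a rate constant.

The harmonic treatment yields a barrier that comes to 32.7 kcal/mol in free energy (harmonic, 1 atm) above the separated molecules at ωB97M-V/def2-TZVP//B3LYP-D3(BJ)/def2-SVP in the gas phase. Going from electronic energy to free energy (harmonic, 1 atm) at B3LYP-D3(BJ)/def2-SVP in the gas phase raises the barrier, counted from the separated molecules, by 12.8 kcal/mol. Swapping in the low-mode treatment brings a barrier that comes to 34.4 kcal/mol in free energy (low modes after Grimme, 1 atm) above the separated molecules at ωB97M-V/def2-TZVP//B3LYP-D3(BJ)/def2-SVP in the gas phase. Back on the harmonic treatment, the other standard state gives a barrier that comes to 30.8 kcal/mol in free energy (harmonic, 1 M) above the separated molecules at ωB97M-V/def2-TZVP//B3LYP-D3(BJ)/def2-SVP in the gas phase. The low-mode treatment at that standard state arrives at a barrier that comes to 32.5 kcal/mol in free energy (low modes after Grimme, 1 M) above the separated molecules at ωB97M-V/def2-TZVP//B3LYP-D3(BJ)/def2-SVP in the gas phase. Going from electronic energy to free energy (low modes after Grimme, 1 M) at B3LYP-D3(BJ)/def2-SVP in the gas phase raises the barrier, counted from the separated molecules, by 12.6 kcal/mol.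

Last, where the step leads. The step shows a -64.9 kcal/mol reaction energy in electronic energy between the minima at the two ends of the path at ωB97M-V/def2-TZVP//B3LYP-D3(BJ)/def2-SVP in the gas phase. The cheaper level has a -62.7 kcal/mol reaction energy in electronic energy between the minima at the two ends of the path at B3LYP-D3(BJ)/def2-SVP in the gas phase. The separated species give a -70.6 kcal/mol reaction energy in electronic energy between the separate, relaxed molecules of the two sides at ωB97M-V/def2-TZVP//B3LYP-D3(BJ)/def2-SVP in the gas phase. The blind forecast of -57.0 kcal/mol for the reaction energy in electronic energy between the separate, relaxed molecules of the two sides at ωB97M-V/def2-TZVP//B3LYP-D3(BJ)/def2-SVP in the gas phase was 13.6 kcal/mol too high.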